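`O[CH2:7][C-:8]=[NH2+:3]`

Student: In this family of hydrogen shifts only the group on C7 changes, so what goes along with the barrier from member to member?

Tutor: Let us begin with the drawing and take the hydroxy member as the model: `O[CH2:7][C-:8]=[NH2+:3]>>O/[CH:7]=[CH:8]\[NH2:3]`. Three heavy atoms form the backbone. N3 carries two hydrogens and a formal positive charge, and it is drawn with a double bond to C8. C8 carries a formal negative charge and has no hydrogen at all. C7 is the next atom in the chain, drawn with a single bond to C8, and it holds the hydrogen H7 that is going to move.

Now read the product side. The former H7 sits on C8, and C7 has given it up. That means C8-H7 forms and C7-H7 breaks. The bond N3-C8 drops to a single bond, and the bond C7-C8 rises to a double bond. Both formal charges are gone in the product. The atoms that take part directly in the shift are C7, H7 and C8, and at the transition state they form a ring of three atoms. Every one of the four members shares this scheme, with the same labels.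

What differs is a single group, and it sits on C7, the carbon that releases the hydrogen. It is therefore one bond away from C8 and two bonds away from N3. The reactants are `[NH2+:3]=[C-:8][CH2:7]O` for the hydroxy member, `N[CH2:7][C-:8]=[NH2+:3]` for the amino member, `C[CH2:7][C-:8]=[NH2+:3]` for the methyl member and `[H]/N=C(/C)[CH2:7][C-:8]=[NH2+:3]` for the 1-iminoethyl member. You can group them by the atom through which the group is attached to C7. In the hydroxy member that atom is an oxygen, and in the amino member it is a nitrogen; each of these atoms has at least one lone pair next to C7. In the methyl member and in the 1-iminoethyl member the attached atom is a carbon. The two carbon groups differ in turn: the methyl carbon has only single bonds, while the attached carbon of the 1-iminoethyl group is drawn with a double bond to nitrogen. In the product of that member, `[H]/N=C(C)\C=C/N`, the new double bond stands next to that carbon-nitrogen double bond, separated from it by one single bond.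

How high is the climb for each of the four? A word on conventions comes before any value: energies are given in electronic energy at ωB97M-V/def2-TZVP//B3LYP-D3(BJ)/def2-SVP in the gas phase, unless something else is named, and a barrier is counted from the minimum at the reactant end of the path. The calculation gives the four members as follows, in rising order of the barrier in electronic energy above the minimum at the reactant end of the path at ωB97M-V/def2-TZVP//B3LYP-D3(BJ)/def2-SVP in the gas phase: the amino member, 25.1 kcal/mol, and the hydroxy member, 25.3 kcal/mol, about the same; the methyl member, 27.9 kcal/mol; the 1-iminoethyl member, 30.4 kcal/mol. The spread is a range of 5.3 kcal/mol between the lowest and the highest value of the barrier in electronic energy above the minimum at the reactant end of the path at ωB97M-V/def2-TZVP//B3LYP-D3(BJ)/def2-SVP in the gas phase in the series.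

Next comes the question of where along the shift each saddle point lies. To speak about that we need one more convention: by bond order is meant the Wiberg bond order in the IAO basis, by charge the IAO charge, at B3LYP-D3(BJ)/def2-SVP. As for the position on the path, the transition state is central in all four members. How far has each of the two bonds to H7 changed? In the hydroxy member, C8-H7 stands at 46% of its change in bond order at the transition state of the hydroxy member, and C7-H7 stands at 52% of its change in bond order. In the 1-iminoethyl member, C8-H7 stands at 47% of its change in bond order at the transition state of the 1-iminoethyl member, and C7-H7 stands at 51% of its change in bond order.

The varied group is bonded to C7. What charge does this atom carry at the saddle point? The calculation gives, in rising order of the charge on C7 at the transition state: the 1-iminoethyl member, -0.24 e; the methyl member, -0.18 e; the amino member, -0.07 e; the hydroxy member, 0.00 e. Does the charge on C7 go along with the barrier?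

Among the four members, in every pair that differs in both, the lower barrier in electronic energy above the minimum at the reactant end of the path at ωB97M-V/def2-TZVP//B3LYP-D3(BJ)/def2-SVP in the gas phase goes with the more positive charge on C7 at the transition state.

Now turn to the moving hydrogen itself. For H7 the calculation gives, in rising order of the charge on H7 at the transition state: the hydroxy member, 0.17 e, and the amino member, 0.18 e, about the same; the methyl member, 0.21 e, and the 1-iminoethyl member, 0.22 e, about the same.

One quantity is left, the energy difference between the two ends of each path. The calculation gives, in rising order of the reaction energy in electronic energy between the minima at the two ends of the path at ωB97M-V/def2-TZVP//B3LYP-D3(BJ)/def2-SVP in the gas phase: the 1-iminoethyl member, -33.6 kcal/mol; the methyl member, -31.6 kcal/mol; the amino member, -30.3 kcal/mol; the hydroxy member, -28.5 kcal/mol. Does the reaction energy go along with the barrier here?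

Among the four members, in every pair that differs in both, the lower barrier in electronic energy above the minimum at the reactant end of the path at ωB97M-V/def2-TZVP//B3LYP-D3(BJ)/def2-SVP in the gas phase goes with the higher reaction energy between the minima at the two ends of the path.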